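The forecaster thought at once of the reacting ends of the two structures. The step as drawn is `COC(=O)C[C:7]#[N+:5][S-:1].C=CC[CH:6]=[CH2:8]>>C=CC[C@@H:6]1[S:1][N:5]=[C:7](CC(=O)OC)[CH2:8]1`. As drawn, from left to right, this step is a 1,3-dipolar cycloaddition of a nitrile sulfide to an alkene. Partner A is `COC(=O)C[C:7]#[N+:5][S-:1]`, which bears S1, N5 and C7, and partner B is `C=CC[CH:6]=[CH2:8]`, which bears C6 and C8.

Read from the drawing, the reactive end of partner A is a chain of three atoms: C7 is triply bonded to N5, which carries a formal positive charge, and N5 is bonded to S1, which carries a formal negative charge. A methylene links C7 to the methyl ester group, and the step leaves that ester untouched. In partner B, C8 is the terminal carbon of a double bond to C6, and C6 bears a methylene that leads on to a second terminal double bond, which stands unchanged in the product. Two bonds form: C7-C8 joins C7 to the terminal carbon, and S1-C6 joins sulfur to the internal carbon. C8-C6 drops to a single bond. The product as drawn holds a five-membered ring with a sulfur-nitrogen bond and a carbon-nitrogen double bond, and the carbon bearing the side chain is a stereocentre.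

The forecaster argued that the longer equilibrium bond and diffuse lone pair of sulfur would keep its contact at a greater distance. It expected C7-C8 to stand at a distance typical of a forming carbon-carbon bond, and it expected S1-C6 to stand at a greater one. It reasoned that the addition would be strongly exothermic because a reactive dipole would go over into a stable ring. It concluded that the transition state should lie early on the path. The forecaster pictured a reactive nitrile sulfide meeting an unactivated terminal alkene. It judged that this pairing should fix the height of the barrier above the preformed complex.

How far apart do the reacting atoms stand at the highest point of the path? The saddle point of the calculation shows a single imaginary frequency of 350i cm-1. Along the path the bonds change in one stage. The optimised structure has C7-C8 at 2.23 Å at the transition state; the forecast of 2.20 Å for C7-C8 was 0.03 Å too short, which counts as a hit. On the sulfur side, the same structure has S1-C6 at 2.87 Å. The forecast of 2.55 Å for S1-C6 was 0.32 Å too short. For scale, the finished ring has C7-C8 at 1.52 Å at the product end of the path and S1-C6 at 1.87 Å. The motion across the saddle point is shared out between the two contacts: C7-C8 makes up 83% of the stretching of the two forming bonds in the imaginary mode, and S1-C6 makes up 17% of the stretching of the two forming bonds in the imaginary mode.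

How much of each bond change has happened by then? By bond order is meant the Wiberg bond order in the IAO basis, by charge the IAO charge, at B3LYP-D3(BJ)/def2-SVP. The saddle point has C7-C8 with a bond order of 0.28 at the transition state and S1-C6 with a bond order of 0.22. Among the multiple bonds of the partners, the same structure has C7-N5 with a bond order of 2.19 and C8-C6 with a bond order of 1.67. Counted along the path, C7-C8 stands at 28% of its change in bond order, and S1-C6 stands at 23% of its change in bond order. The two contacts also come with a synchronicity of 0.90 at the transition state. On the position of the saddle point along the path, the two forming bonds have made 26% of their change in bond order on average at the transition state; the blind forecast that the transition state would be early holds: this is an early transition state.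

The charges come next, with a charge of -0.12 e on S1 at the reactant end of the path and a charge of -0.03 e on S1 at the transition state. Taken as whole molecules, the partners carry a net charge of -0.02 e on partner A at the transition state and a net charge of 0.02 e on partner B at the transition state.

What do the frontier orbitals of the separate partners look like? Partner A has the HOMO of partner A at -5.8 eV at B3LYP-D3(BJ)/def2-SVP and the LUMO of partner A at -0.5 eV at B3LYP-D3(BJ)/def2-SVP. Partner B has the HOMO of partner B at -7.0 eV at B3LYP-D3(BJ)/def2-SVP and the LUMO of partner B at 0.2 eV at B3LYP-D3(BJ)/def2-SVP. Across the pair, the gap from the HOMO of partner B to the LUMO of partner A at B3LYP-D3(BJ)/def2-SVP, 6.5 eV, is larger than the gap from the HOMO of partner A to the LUMO of partner B at B3LYP-D3(BJ)/def2-SVP, 6.0 eV.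

The energies can now enter. What follows is enthalpy at ωB97M-V/def2-TZVP on geometries from B3LYP-D3(BJ)/def2-SVP in the gas phase wherever nothing else is named, with each barrier counted from the complex of the two partners. Reaching the shapes of the saddle point costs each partner something: the electronic distortion energy of partner A at B3LYP-D3(BJ)/def2-SVP in the gas phase, 15.6 kcal/mol, is larger than that of partner B, 4.2 kcal/mol. Between the two bent partners the calculation finds an electronic interaction energy of -20.0 kcal/mol between the two distorted partners at the transition state at B3LYP-D3(BJ)/def2-SVP in the gas phase. The step as a whole comes to a -48.4 kcal/mol reaction energy in enthalpy between the minima at the two ends of the path at ωB97M-V/def2-TZVP//B3LYP-D3(BJ)/def2-SVP in the gas phase. How high, then, is the barrier itself? Keeping the structures of the saddle point and of the minima on both sides as B3LYP-D3(BJ)/def2-SVP gave them, the barrier in enthalpy above the complex of the two partners in the gas phase is 8.9 kcal/mol at B3LYP-D3(BJ)/def2-SVP, 11.8 kcal/mol at B3LYP/6-31G(d), 8.1 kcal/mol at PBE0-D3(BJ)/def2-SVP, 12.4 kcal/mol at ωB97X-D/def2-SVP and 12.4 kcal/mol at ωB97M-V/def2-TZVP. The blind forecast of 14.0 kcal/mol for the barrier in enthalpy above the complex of the two partners at ωB97M-V/def2-TZVP//B3LYP-D3(BJ)/def2-SVP in the gas phase was 1.6 kcal/mol too high, which counts as a hit.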